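Two bonds have to be made in `O=C1CC[N+:8](=[CH2:3])[N-:2]1.CC(=O)[C:9](C)=[CH2:1]>>CC(=O)[C@:9]1(C)[CH2:3][N:8]2CCC(=O)[N:2]2[CH2:1]1`: C3-C9 and N2-C1. Nothing is broken outright. C3-N8 drops to a single bond, and C9-C1 drops to a single bond. As drawn, from left to right, this step is a 1,3-dipolar cycloaddition of an azomethine imine to an alkene.

Take the partners one at a time. The left-hand partner, `[CH2:3]=[N+:8]1CCC(=O)[N-:2]1`, is a five-membered ring holding a carbonyl group, two methylene groups and two bonded nitrogens. N8 carries the positive formal charge and the double bond out to the methylene carbon C3. N2 carries the negative formal charge and sits next to the carbonyl carbon. The right-hand partner, `[CH2:1]=[C:9](C)C(C)=O`, has a terminal double bond: C1 is a bare methylene end, and C9 carries a methyl group and an acetyl group. C3 has to reach the substituted carbon C9, and N2 has to reach the methylene end C1. The formal charges are gone in `CC(=O)[C@:9]1(C)[CH2:3][N:8]2CCC(=O)[N:2]2[CH2:1]1`, a product with two five-membered rings that share a nitrogen-nitrogen bond. C9 ends up with four carbon neighbours: C3, C1, the methyl carbon and the acetyl carbon. The calculation follows the exo, s-trans transition state, and the reference group for exo is the acetyl group.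

Now to the computed path. I want to know how high the climb is and how the two new bonds keep pace. Here the level is B3LYP-D3(BJ)/def2-SVP in the gas phase, energies are told in electronic energy and a barrier is measured from the complex of the two partners, save where something else is named. The bond orders are of Wiberg's kind, in the IAO basis.

The atoms to watch are C3 and C9, and N2 and C1. The point at 1% of the stretch of the path in which the bonds change has an electronic energy at B3LYP-D3(BJ)/def2-SVP in the gas phase of 7.1 kcal/mol above the complex of the two partners, with 2.90 Å for C3-C9 (bond order 0.04), 2.58 Å for N2-C1 (0.07).

Where does the transition state lie? The transition state lies at 52% of the stretch of the path in which the bonds change. How high is the climb to it? The climb comes out as a barrier of 17.1 kcal/mol at B3LYP-D3(BJ)/def2-SVP in the gas phase, in electronic energy, above the complex of the two partners. Right beside it stands a barrier of 19.0 kcal/mol at ωB97M-V/def2-TZVP//B3LYP-D3(BJ)/def2-SVP in the gas phase, in electronic energy, above the complex of the two partners.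

How far have the bond changes come there? Judged by how far the bond changes have come at the transition state, 39% on average (under 40% early, over 60% late), the transition state is early; the per cent of the stretch says where it lies on the way, which is another measure. Which of the two new bonds has come further at that point? At the transition state, N2-C1 and C3-C9 are about equally far along. Do C3-C9 and N2-C1 change together or one after the other along the path? Along the path N2-C1 and C3-C9 change together. The path runs in one stage. In the calculation, N2-C1 has made half of its change by 57% of the stretch of the path in which the bonds change, and C3-C9 has made half of its change by 60% of that stretch.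

Then the atoms to watch are again C3, C9, N2 and C1. The point at 96% of the stretch of the path in which the bonds change has an electronic energy at B3LYP-D3(BJ)/def2-SVP in the gas phase of 11.3 kcal/mol below the complex of the two partners, with 1.65 Å for C3-C9 (bond order 0.89), 1.56 Å for N2-C1 (0.91). The point at 96% of that stretch is not the path's end: its energy stands 12.5 kcal/mol above the minimum at the product end of the path. The step has a -23.8 kcal/mol reaction energy at B3LYP-D3(BJ)/def2-SVP in the gas phase, in electronic energy, between the minima at the two ends of the path.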